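The forecaster could see the drawn molecules, the bonds that change, the level and the medium. It could see no result of the calculation: no energy, no length, no charge. Here is what lay on the bench: `C1[C@H]2C[C@@]([C:9]([O-:7])=O)(N)C[C@@H](C1)C2.c1c(ccc([CH2:6][Br:4])c1)F>>C1[C@H]2CC[C@@H](C[C@@]1([C:9](=O)[O:7][CH2:6]c1ccc(cc1)F)N)C2.[Br-:4]`. The substrate carries an amino group and a carboxylate on the same ring carbon of a bicyclic frame, and O7 is a carboxylate oxygen on C9. The fluorobenzyl bromide carries Br4 on the methylene carbon C6, and a fluorine stands para to that methylene on the ring. As drawn, O7-C6 forms and C6-Br4 breaks. The drawing shows an SN2 attack on an alkyl halide by a carboxylate.

From these drawings the forecaster reasoned that the oxygen would come in at the back of C6 while the bromide left in one step. It thought that a carboxylate is a delocalised and stabilised anion, and that the amino group might temper it further through a weak contact. The forecaster judged the bicyclic frame too remote from O7 to add much. It expected the attacked methylene to be open to the oxygen. The forecaster reasoned that the ring should help the saddle point through conjugation with the orbital developing at C6. It expected the para fluorine to have only a small net effect. The forecaster concluded that the barrier should sit below that of a simple alkyl bromide with a comparable anion. It argued that the barrier should be not negligible because the partners should be well bound to each other. The forecaster reasoned that bromide is a good leaving anion, so the step should give off energy. It thought the saddle point should be somewhat early, and it allowed that a benzylic centre might be loose. The carbon-bromine bond should be clearly stretched there, and the forming carbon-oxygen bond should stay well above its final length.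

Now the calculation. A neural network potential named OrbMol v2 produced energies and geometries. Energies are gas-phase electronic energy, measured from the partners' complex, save where noted. This step carries a barrier that comes to 12.3 kcal/mol. The blind guess of 12.0 kcal/mol for the barrier ended up 0.3 kcal/mol too low. The barrier belongs to one initial conformer.

The saddle point itself comes next. The attack geometry has O7-C6-Br4 at 168° in the transition state. Bond orders (Wiberg) and charges are those of GFN2-xTB. Between the two reactants, the substrate has given up charge at the saddle point, and the fluorobenzyl bromide has taken up charge at the saddle point. The state of the two reacting bonds shows in a bond order of 0.28 for O7-C6 at the transition state and a bond order of 0.50 for C6-Br4. Beside them stands a bond order of 1.40 for C9-O7.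

Now the lengths. The bond to bromine has C6-Br4 measuring 1.99 Å at the start of the path, then C6-Br4 measuring 2.45 Å at the saddle point. The guess of 2.36 Å for C6-Br4 ended up 0.09 Å too short. The new bond to oxygen shows an O7-C6 separation of 1.43 Å in the path's last minimum, against O7-C6 measuring 2.08 Å in the transition structure. The forecast of 2.03 Å for O7-C6 turned out 0.05 Å too short. The potential approximates ωB97M-V in def2-TZVPD.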